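Which bonds change between the labelled atoms in the step `C[C:9]#[N+:7][N-:4][C:5](c1cccc(Cl)c1)=[CH2:3]>>C[C:9]1=[N:7][N:4]=[C:5](c2cccc(Cl)c2)[CH2:3]1`, and how high is its barrier?

The reactant `[CH2:3]=[C:5]([N-:4][N+:7]#[C:9]C)c1cccc(Cl)c1` carries a methyl group on C9 and a phenyl ring on C5, and that ring bears a chlorine at the meta position. C3 is a methylene end with two hydrogens. The step drawn here, read from left to right, is a 1,5-electrocyclisation of an N-vinyl nitrile imine.

The five atoms C9, N7, N4, C5 and C3 make up an open chain in the reactant, with C9 and C3 at its two ends. The formal charges sit inside the chain: N7 bears the positive charge and N4 the negative one. C9 is triply bonded to N7, N7 is singly bonded to N4, N4 is singly bonded to C5, and C5 is doubly bonded to C3. The methyl group and the chlorophenyl group both stand outside this chain, each on one carbon of it.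

One bond forms in this step: C9-C3, which joins the two ends of the chain. C5-C3 drops to a single bond. N4-C5 rises to a double bond. C9-N7 is drawn triple on the left and double on the right.

The product `C[C:9]1=[N:7][N:4]=[C:5](c2cccc(Cl)c2)[CH2:3]1` is a neutral five-membered ring, and C9-C3 is its new bond. C3 is now a ring methylene. C9 bears the methyl group and C5 the chlorophenyl group, each as a substituent on a ring carbon double-bonded to nitrogen.

Both barriers are electronic energies in the gas phase, counted from the reactant at its lowest located minimum, on geometries from B3LYP-D3(BJ)/def2-SVP. The barrier of this step: 18.4 kcal/mol at M06-2X/def2-TZVP; 14.3 kcal/mol at ωB97M-V/def2-TZVP; the move, -4.1 kcal/mol. The 100 steps of its class computed alike show -4.1 kcal/mol in the median for that change, eight of ten between -5.1 kcal/mol and -3.7 kcal/mol: this step lies inside that span. The barrier at M06-2X/def2-TZVP with the class's median added came within 1.0 kcal/mol of the barrier at ωB97M-V/def2-TZVP in eight of ten or more of these steps: allow for as much on a next step of the class. On this step itself 18.4 kcal/mol with the median added gives 14.3 kcal/mol, 0.0 kcal/mol from the 14.3 kcal/mol at ωB97M-V/def2-TZVP: within that allowance; taken as it is, the barrier at M06-2X/def2-TZVP misses that at ωB97M-V/def2-TZVP by 4.1 kcal/mol; this step is one of the 100 steps counted.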